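How high is the barrier of this step, and how much does the number depend on the level of theory?

Look at the bonds that have to be made and broken, as drawn in `C1COC([c:6]2[n:2][n:8][cH:4][n:1][n:7]2)O1.[CH:9]#[CH:11]>>C1COC([C@:6]23[N:2]=[N:8][C@H:4]([N:1]=[N:7]2)[CH:9]=[CH:11]3)O1`: C4-C9 and C6-C11 form, and no bond breaks outright. In the six-membered ring of the starting molecule, C4 and C6 stand opposite each other. C4 carries a hydrogen, and C6 carries a five-membered ring with two oxygen atoms. The rest of the change lies in bond orders. C4-N1, N7-C6, C4-N8 and N2-C6 each drop to a single bond, N1-N7 and N8-N2 each rise to a double bond, and the triple bond C9-C11 becomes a double bond. As drawn, from left to right, this step is a Diels-Alder reaction of an azine with an alkyne.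

Two questions stay open. How high does the saddle point lie above the two separate molecules? And how far does that figure differ from level to level?

The saddle point and the minima on both sides were optimised at B3LYP-D3(BJ)/def2-SVP in gas phase, and each further level here is a single point on those structures. Energies are given in electronic energy at B3LYP-D3(BJ)/def2-SVP in the gas phase and a barrier is counted from the separated molecules, unless something else is named. The saddle point of this step comes out with a 10.7 kcal/mol barrier above the separated molecules, in electronic energy at B3LYP-D3(BJ)/def2-SVP in the gas phase. The next level yields an 18.0 kcal/mol barrier above the separated molecules, in electronic energy at B3LYP/def2-SVP//B3LYP-D3(BJ)/def2-SVP in the gas phase. A third level arrives at a 14.3 kcal/mol barrier above the separated molecules, in electronic energy at B3LYP-D3(BJ)/def2-TZVP//B3LYP-D3(BJ)/def2-SVP in the gas phase. The remaining level gives a 15.0 kcal/mol barrier above the separated molecules, in electronic energy at M06-2X/def2-TZVP//B3LYP-D3(BJ)/def2-SVP in the gas phase.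

Now the two ends of the step, with both new bonds in place on the product side. The geometry's own level puts the step at a reaction energy of -43.7 kcal/mol between the separate, relaxed molecules of the two sides, in electronic energy at B3LYP-D3(BJ)/def2-SVP in the gas phase. Next stands a reaction energy of -36.9 kcal/mol between the separate, relaxed molecules of the two sides, in electronic energy at B3LYP/def2-SVP//B3LYP-D3(BJ)/def2-SVP in the gas phase. Then comes a reaction energy of -38.5 kcal/mol between the separate, relaxed molecules of the two sides, in electronic energy at B3LYP-D3(BJ)/def2-TZVP//B3LYP-D3(BJ)/def2-SVP in the gas phase. The remaining level closes the row with a reaction energy of -40.7 kcal/mol between the separate, relaxed molecules of the two sides, in electronic energy at M06-2X/def2-TZVP//B3LYP-D3(BJ)/def2-SVP in the gas phase.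

How far does each barrier lie from the one at the geometry's own level? Set against B3LYP-D3(BJ)/def2-SVP, B3LYP/def2-SVP//B3LYP-D3(BJ)/def2-SVP raises the barrier, counted from the separated molecules, by 7.3 kcal/mol; both barriers are in electronic energy in the gas phase. In the same way, set against B3LYP-D3(BJ)/def2-SVP, B3LYP-D3(BJ)/def2-TZVP//B3LYP-D3(BJ)/def2-SVP raises the barrier, counted from the separated molecules, by 3.6 kcal/mol; both barriers are in electronic energy in the gas phase. Finally, set against B3LYP-D3(BJ)/def2-SVP, M06-2X/def2-TZVP//B3LYP-D3(BJ)/def2-SVP raises the barrier, counted from the separated molecules, by 4.3 kcal/mol; both barriers are in electronic energy in the gas phase.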